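In `O=C1CC[N+:8](=[CH2:3])[N-:6]1.COC[CH:9]=[CH2:1]>>COC[C@@H:9]1[N:6]2C(=O)CC[N:8]2[CH2:3][CH2:1]1`, a carbonyl carbon sits next to N6, a methoxymethyl group sits on C9, and C3 and C1 are both methylene ends. The step drawn here, read from left to right, is a 1,3-dipolar cycloaddition of an azomethine imine to an alkene. The azomethine imine `[CH2:3]=[N+:8]1CCC(=O)[N-:6]1` is built on a five-membered ring. Inside that ring N6 and N8 are bonded to each other, with the formal negative charge on N6 and the formal positive charge on N8, while C3 stands outside the ring, double-bonded to N8. The alkene `[CH2:1]=[CH:9]COC` has its double bond at the end of the chain, and C9 carries one hydrogen. The product `COC[C@H:9]1[CH2:1][CH2:3][N:8]2CCC(=O)[N:6]12` is a bicycle of two fused five-membered rings. These two rings share N6 and N8, and the new one consists of N6, N8, C3, C1 and C9. C3-C1 forms between the two methylene ends. N6-C9 forms between the negatively charged nitrogen and the alkene carbon that bears the substituent. C3-N8 drops to a single bond, and C1-C9 drops to a single bond. Both formal charges are gone on the product side, and C9 is a stereocentre, drawn in one configuration.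

By reaction energy is meant the difference between the separate, relaxed molecules of the two sides; both levels are run on one set of geometries, from B3LYP-D3(BJ)/def2-SVP; the energies are electronic, in the gas phase. This step's reaction energy is -47.5 kcal/mol at B3LYP-D3(BJ)/def2-SVP and -37.9 kcal/mol at B3LYP-D3(BJ)/def2-TZVP; that is a shift of +9.6 kcal/mol. Over 238 counted steps of this class, shifts run from +8.0 kcal/mol to +10.1 kcal/mol in eight cases of ten, with a median of +8.8 kcal/mol; this step is among those counted and lies inside that span. Given a further step of the class, the class's rule gives its reaction energy at B3LYP-D3(BJ)/def2-TZVP as the one at B3LYP-D3(BJ)/def2-SVP plus 8.8 kcal/mol; the margin is 1.3 kcal/mol, as far as that span reaches from the median; it is the shift's spread that the margin measures: how near either level comes to the true value is another matter. Worked on this step, -47.5 kcal/mol plus 8.8 kcal/mol makes -38.7 kcal/mol, where B3LYP-D3(BJ)/def2-TZVP gives -37.9 kcal/mol; the difference, 0.8 kcal/mol, is inside the margin. B3LYP-D3(BJ)/def2-TZVP puts this step's reaction energy too high: on the same geometries ωB97M-V/def2-TZVP gives -48.9 kcal/mol.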